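The forecaster thought at once of a reactive dipole on seeing this step: `C[N-:1][N+:9]#[C:7]C(F)(F)F.C/[CH:5]=[CH:6]\CC#N>>C[N:1]1[N:9]=[C:7](C(F)(F)F)[C@H:5](C)[C@@H:6]1CC#N`.

The step drawn here, read from left to right, is a 1,3-dipolar cycloaddition of a nitrile imine to an alkene. Partner A is `C[N-:1][N+:9]#[C:7]C(F)(F)F`, which bears N1, C7 and N9, and partner B is `C/[CH:5]=[CH:6]\CC#N`, which bears C5 and C6.

Let us stay with the drawing for a moment, before any number goes on the board. We walk along partner A from one end to the other. N1 carries a methyl group and is bonded to N9, N9 is bonded to C7, and C7 carries the trifluoromethyl group. Partner B is a cis alkene, with a methyl group on C5 and a cyanomethyl group on C6. Now we look across to the product. Two bonds form, C7-C5 and N1-C6, and a ring of five atoms closes through N1, N9, C7, C5 and C6. C5-C6 drops to a single bond, and the product as drawn has a double bond between N9 and C7.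

Now we follow the forecaster, who had only this drawing to go on. The forecaster reasoned that the trifluoromethyl group should pull down the empty orbital of partner A, so the filled orbital of partner B should do the main work against it. The forecaster judged that partner B would be only modestly activated. The cyanomethyl group on C6 was thought to withdraw weakly, and the methyl group on C5 was thought to donate mildly. The forecaster argued that an internal, disubstituted alkene would add to the barrier. It assumed a further cost in free energy for bringing the two partners together. The expected barrier would be that of a moderately matched pair, raised somewhat by both costs.

For the geometry, the forecaster reasoned that C7 should be the better acceptor at the carbon end of the dipole. The forecaster expected C7-C5 to be the shorter of the two partial bonds, and it expected N1-C6 to be the longer. It pictured an asynchronous transition state with both partial bonds still long. The forecaster concluded that the transition state would be central, given that asynchrony and the barrier it had in mind.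

We turn to the calculation and take the path as a whole. The path has a single stage. Let us state our convention before any energy goes on the board: unless something else is named, barriers are counted from the complex of the two partners and given in free energy (harmonic, 1 atm), in the gas phase, at ωB97X-D/def2-TZVP//B3LYP-D3(BJ)/def2-SVP. For the step we have drawn, the calculation gives a barrier that comes to 15.8 kcal/mol in free energy (harmonic, 1 atm) above the complex of the two partners at ωB97X-D/def2-TZVP//B3LYP-D3(BJ)/def2-SVP in the gas phase. The blind forecast of 24.0 kcal/mol for the barrier in free energy (harmonic, 1 atm) above the complex of the two partners at ωB97X-D/def2-TZVP//B3LYP-D3(BJ)/def2-SVP in the gas phase came out 8.2 kcal/mol too high.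

What does each partner pay to reach the geometry of the saddle point? The electronic distortion energy of partner A at B3LYP-D3(BJ)/def2-SVP in the gas phase, 11.2 kcal/mol, is larger than that of partner B, 4.8 kcal/mol. The two partners then meet with an electronic interaction energy of -17.0 kcal/mol between the two distorted partners at the transition state at B3LYP-D3(BJ)/def2-SVP in the gas phase. Across the step as a whole we have a -56.8 kcal/mol reaction energy in free energy (harmonic, 1 atm) between the minima at the two ends of the path at ωB97X-D/def2-TZVP//B3LYP-D3(BJ)/def2-SVP in the gas phase.

Now we draw the saddle point itself, beginning at the carbon end of the dipole. The optimised structure has C7-C5 at 2.32 Å at the transition state. The forecast of 2.20 Å for C7-C5 came out 0.12 Å too short, which counts as a hit. We move across the ring to the other new bond, which appears as N1-C6 at 2.44 Å. For this distance, the forecast of 2.42 Å for N1-C6 came out 0.02 Å too short, which counts as a hit. In the finished ring we write down C7-C5 at 1.52 Å at the product end of the path and N1-C6 at 1.47 Å.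

How far have the bonds come at the saddle point? We define our terms: by bond order is meant the Wiberg bond order in the IAO basis, by charge the IAO charge, at B3LYP-D3(BJ)/def2-SVP. The forming pair shows a C7-C5 bond order of 0.25 at the transition state and an N1-C6 bond order of 0.20. The bonds inherited from the two partners stand at a C7-N9 bond order of 1.98, a C5-C6 bond order of 1.65 and an N1-N9 bond order of 1.54. C7-C5 stands at 25% of its change in bond order, and N1-C6 stands at 20% of its change in bond order. The two forming bonds have made 23% of their change in bond order on average. The blind forecast that the transition state would be central does not hold: the saddle point is early.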